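`CC(C)(C)[C:1]1=[CH:2][C@@H:9](C)[C:7](=[O:8])[CH2:4]1>>CC(C)(C)[C:1](/[CH:2]=[CH:9]/C)=[CH2:4].[C-:7]#[O+:8]`

`C[C@H:9]1[CH:2]=[C:1](C=O)[CH2:4][C:7]1=[O:8]>>C/[CH:9]=[CH:2]/[C:1](C=O)=[CH2:4].[C-:7]#[O+:8]`

The two reactions shown share their class: either one, taken from left to right as drawn, is a cheletropic loss of carbon monoxide from a cyclic ketone to a diene.

The one group that differs stands on C1: the tert-butyl member carries a tert-butyl group there, the formyl member a formyl group. Left-hand side of each: a single molecule, a five-membered ring of C1, C2, C9, C7 and C4, with O8 on the ketone carbon C7 and a methyl group on C9. Right-hand side of each: two molecules, an open-chain diene and carbon monoxide, the latter made up of C7 and O8. The bond changes are the same in both members. C9-C7 breaks and C4-C7 breaks, which opens the ring and releases C7. C9-C2 rises to a double bond, C1-C4 rises to a double bond, and C2-C1 drops to a single bond. C7-O8 is a double bond on the left and a triple bond on the right. Now the place of the changed group. On the left it sits on C1, an atom of the C2-C1 double bond, and C1 is next to C4, one of the two atoms bonded to C7 that lose that bond. On the right it sits on C1 again, the diene carbon between C2 and the methylene end C4.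

The level B3LYP-D3(BJ)/def2-SVP and the gas phase are common to the four reaction energies; for both members the reaction energy is taken between the separate, relaxed molecules of the two sides, right-hand side less left-hand side; lower means more negative or less positive, and a lower member is named only where the two differ by more than 1.0 kcal/mol; neither kind of energy has structures of its own: structures and harmonic frequencies are those of B3LYP-D3(BJ)/def2-SVP; the zero-point-corrected energy of a molecule is its electronic energy together with what its harmonic vibrations hold at absolute zero.

Taken in electronic energy, the reaction energy is 32.3 kcal/mol in the tert-butyl member's case and 28.5 kcal/mol in the formyl member's; the formyl member's reaction energy is the lower of the two, by 3.8 kcal/mol.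

The tert-butyl member's reaction energy in the zero-point-corrected energy amounts to 28.0 kcal/mol, the formyl member's to 24.4 kcal/mol: a difference of 3.6 kcal/mol, and the formyl member lies lower.

Subtracting the tert-butyl member's reaction energy from the formyl member's gives the energy of a formal exchange: the formyl member's reaction forwards, the tert-butyl member's backwards.

The tert-butyl member's reaction energy shifts by -4.3 kcal/mol between electronic energy and the zero-point-corrected energy; the formyl member's shifts by -4.1 kcal/mol; that takes the difference from -3.8 kcal/mol to -3.6 kcal/mol: a change of 0.2 kcal/mol.

For this class the count runs over 320 pairs, which draw on 264 reactions: a reaction energy shifts by 4.1 kcal/mol in the median, a difference by 0.1 kcal/mol (sizes only); eight in ten differences change by 0.3 kcal/mol at most; of 192 pairs with a lower member in electronic energy, that member is still the lower in the zero-point-corrected energy in 178, the other one in none, and the call is too close in 14; this pair is part of that count.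

On a further pair from this class, the difference in the zero-point-corrected energy can be put equal to the one in electronic energy, a rule that is off by 0.3 kcal/mol or less eight times out of ten; of the 192 ranked pairs the ranking survives in 178; the 0.1 kcal/mol of a difference compares with 4.1 kcal/mol for a reaction energy on its own: at least double; the 0.3 kcal/mol reflects how the differences scatter, not how accurate the harmonic treatment is.

The rule, applied to this pair, misses by 0.2 kcal/mol, within the 0.3 kcal/mol allowed; and the formyl member keeps the lower reaction energy from electronic energy to the zero-point-corrected energy.

How often such an estimate holds was counted on some computed cases of the class; for further cases it may hold less often.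

B3LYP-D3(BJ)/def2-SVP puts the electronic reaction energies too high: on the same geometries ωB97M-V/def2-TZVP gives +27.2 kcal/mol for the tert-butyl member and +24.5 kcal/mol for the formyl member.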